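On seeing `[H]/[N:5]=[C:2]1/[CH:6]=[C:1](O)O[C:9]1=C` next to `C=[C:9]1O[C:1]1(O)[CH:6]=[C:2]=[NH:5]`, the forecaster thought of a carbon hopping from one neighbour to another inside a ring, with the ring contracting as it goes.

The drawings say this much. The starting ring has five members: C2, C6, C1, the ring oxygen and C9. C9 carries a methylene group outside the ring and sits between the ring oxygen and C2, the carbon that bears the imine nitrogen N5. C1 carries the hydroxyl group. In the step, C9-C2 breaks and C1-C9 forms. What is left is a three-membered ring of C1, the oxygen and C9, still with its methylene group. The atoms C6, C2 and N5 now hang from C1 as an open chain of cumulated double bonds, next to the hydroxyl group.

The forecaster reasoned that the small ring with its outside double bond would be costly to build. It reasoned that trading a conjugated system for a cumulated chain would cost energy as well. The forecaster expected a barrier on the large side for cutting a ring carbon-carbon bond to reach such a product. It expected the saddle point to look like the product, late on the path. The breaking bond should then be stretched a good way, and the new bond should be close to made. The forecaster argued that C1 and C9 already sit across the one oxygen from each other, so that the gap between them would have a short way to close. From this the forecaster guessed a length for each of the two bonds at the saddle point.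

Now to the geometry. In the starting ring the optimised structure has C9-C2 at 1.51 Å at the reactant end of the path. At the saddle point this bond appears as C9-C2 at 2.11 Å at the transition state. On that distance, the forecast of 2.10 Å for C9-C2 is 0.01 Å shorter than the calculated value and counts as a hit. The new bond is found as C1-C9 at 1.74 Å, on its way to C1-C9 at 1.44 Å at the product end of the path. The blind forecast of 1.90 Å for C1-C9 at the transition state is 0.16 Å longer than the calculated value.

How far has each bond come in terms of bonding? A word on the terms: by bond order is meant the Wiberg bond order in the IAO basis, by charge the IAO charge, at B3LYP-D3(BJ)/def2-SVP. The saddle point shows C1-C9 with a bond order of 0.50 at the transition state and C9-C2 with a bond order of 0.33. Counted as progress, C1-C9 stands at 52% of its change in bond order, and C9-C2 stands at 67% of its change in bond order. The chain that opens up has C2-C6 with a bond order of 1.48 and C2-N5 with a bond order of 2.00. For the pair that forms and breaks, on average the two forming and breaking bonds stand at 59% of their change in bond order. As to where the saddle point lies, the blind forecast that the transition state would be late does not hold: this is a central transition state.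

The motion across the top has a single imaginary frequency of 717i cm-1, and the path has a single stage.

What remains is the height of the climb. The convention for the energies: unless something else is named, an energy here is an electronic energy at ωB97M-V/def2-TZVP on geometries from B3LYP-D3(BJ)/def2-SVP in the gas phase, and a barrier is counted from the minimum at the reactant end of the path. The product end lies at a 46.6 kcal/mol reaction energy in electronic energy between the minima at the two ends of the path at ωB97M-V/def2-TZVP//B3LYP-D3(BJ)/def2-SVP in the gas phase. For the climb itself the calculation gives an 86.9 kcal/mol barrier in electronic energy above the minimum at the reactant end of the path at ωB97M-V/def2-TZVP//B3LYP-D3(BJ)/def2-SVP in the gas phase. Set against this number, the blind forecast of 55.0 kcal/mol for the barrier in electronic energy above the minimum at the reactant end of the path at ωB97M-V/def2-TZVP//B3LYP-D3(BJ)/def2-SVP in the gas phase lies 31.9 kcal/mol under the calculated value.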